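Student: How much does the barrier of this step depend on the level at which it is evaluated?

Tutor: Let us begin with the molecule itself, `[H]/N=[CH:7]/C/[CH:8]=[CH:4]\[NH2:3]`. C7 is an imine carbon: it carries H7, it is double-bonded to a nitrogen that bears a hydrogen, and a methylene group links it to C8. C8 and C4 share a double bond, and C4 carries the amino nitrogen N3, on which H3 sits. The products are `[H]/N=[C:7]1/C[CH:8]1/[CH:4]=[N:3]/[H]` and `[H][H]`. Reading one side against the other tells us which bonds must change. C7-H7 breaks and N3-H3 breaks, and the two freed hydrogens join, so that H3-H7 forms. C7-C8 forms as well; C7 and C8 are already bridged by the methylene carbon, so a three-membered carbon ring closes in the product. C4-C8 drops to a single bond, and N3-C4 rises to a double bond, which leaves a second imine group on the ring.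

At the saddle point the reacting atoms form a ring of six atoms: H7, C7, C8, C4, N3 and H3. The saddle point and the minima on both sides of it were optimised at B3LYP-D3(BJ)/def2-SVP, and each of the other two levels is a single point on those structures.

That leaves your question in two parts. By how much does the barrier move on going from the geometry's own level to each of the other two? And how high does it then stand at each?

A convention comes before any energy: energies are given in electronic energy at B3LYP-D3(BJ)/def2-SVP in the gas phase, unless something else is named, and a barrier is counted from the minimum at the reactant end of the path.

Now the shifts, one level after the other. In the calculation, set against B3LYP-D3(BJ)/def2-SVP, M06-2X/def2-TZVP//B3LYP-D3(BJ)/def2-SVP raises the barrier, counted from the minimum at the reactant end of the path, by 6.7 kcal/mol, both in electronic energy in the gas phase. For the third level, set against B3LYP-D3(BJ)/def2-SVP, ωB97M-V/def2-TZVP//B3LYP-D3(BJ)/def2-SVP raises the barrier, counted from the minimum at the reactant end of the path, by 8.4 kcal/mol, both in electronic energy in the gas phase.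

With the shifts in hand we can turn to the heights, in the same order of levels: with the saddle point and the minima on both sides kept as optimised at B3LYP-D3(BJ)/def2-SVP, the barrier in electronic energy above the minimum at the reactant end of the path in the gas phase comes to 79.5 kcal/mol at B3LYP-D3(BJ)/def2-SVP, 86.2 kcal/mol at M06-2X/def2-TZVP and 88.0 kcal/mol at ωB97M-V/def2-TZVP.

The reaction energies belong in a paragraph of their own. The geometry's own level yields a 48.9 kcal/mol reaction energy in electronic energy between the minima at the two ends of the path at B3LYP-D3(BJ)/def2-SVP in the gas phase. Next comes a 47.9 kcal/mol reaction energy in electronic energy between the minima at the two ends of the path at M06-2X/def2-TZVP//B3LYP-D3(BJ)/def2-SVP in the gas phase. The series closes with a 49.3 kcal/mol reaction energy in electronic energy between the minima at the two ends of the path at ωB97M-V/def2-TZVP//B3LYP-D3(BJ)/def2-SVP in the gas phase.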